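`[CH:5]#[N+:6][S-:2].CO[C:3]1=[CH:9]CCCC1=O>>CO[C@:3]12C(=O)CCC[C@H:9]1[S:2][N:6]=[CH:5]2`

`FC(F)[C:5]#[N+:6][S-:2].CO[C:3]1=[CH:9]CCCC1=O>>CO[C@@:3]12C(=O)CCC[C@@H:9]1[S:2][N:6]=[C:5]2C(F)F`

The two reactions shown share their class: either one, taken from left to right as drawn, is a 1,3-dipolar cycloaddition of a nitrile sulfide to an alkene.

The hydrogen on C5 of the hydrogen member is replaced by a difluoromethyl group in the difluoromethyl member, and that is the single change between the two reactions as drawn. Two molecules stand on the left-hand side of each reaction. One is a chain of three atoms: C5 is triple-bonded to N6, N6 is singly bonded to S2, N6 bears a formal positive charge and S2 a formal negative charge. The other is a six-membered ring ketone in which a double bond joins C3 to C9; C3 also carries a methoxy group and is bonded to the carbonyl carbon. One molecule stands on the right-hand side, and it has no formal charges. It contains a five-membered ring of three carbons, one nitrogen and one sulfur, fused to the six-membered ring of the ketone. The two rings share C3 and C9. The right-hand side has two bonds that the left-hand side has not: C5-C3 and S2-C9. No link between two atoms is gone. C3-C9 drops to a single bond, and C5-N6 is a double bond on the right-hand side. The varied group stands directly on C5, an atom whose bonds change, on both sides of the reaction. On the right-hand side, C5 is bonded to that group, N6 and C3. The two fluorine atoms of the difluoromethyl group are bonded to the group's own carbon.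

Both reaction energies are defined alike: the difference between the separate, relaxed molecules of the two sides, with the left-hand side subtracted; the same structures, those optimised at B3LYP-D3(BJ)/def2-SVP, are used at both levels; gas phase and electronic energy are common to the four reaction energies; which member has the lower, that is the more negative, reaction energy is said only for differences above 1.0 kcal/mol. The hydrogen member has a reaction energy of -27.1 kcal/mol at B3LYP/def2-SVP, the difluoromethyl member one of -29.5 kcal/mol, so that the difluoromethyl member lies 2.4 kcal/mol lower. Taken at B3LYP-D3(BJ)/def2-SVP, the reaction energy is -36.5 kcal/mol in the hydrogen member's case and -41.6 kcal/mol in the difluoromethyl member's: a difference of 5.1 kcal/mol, and the difluoromethyl member lies lower. Run the difluoromethyl member's reaction forwards and the hydrogen member's backwards, on paper: the energy of that exchange is the difluoromethyl member's reaction energy less the hydrogen member's. From B3LYP/def2-SVP to B3LYP-D3(BJ)/def2-SVP, -9.4 kcal/mol is the shift of the hydrogen member's reaction energy and -12.1 kcal/mol that of the difluoromethyl member's; with its sign, the difference is -2.4 kcal/mol before and -5.1 kcal/mol after the change, 2.7 kcal/mol apart. The count for this class covers 1,131 pairs built from 621 reactions: 0.9 kcal/mol is the median size of a difference's change, 10.1 kcal/mol that of a reaction energy's shift; in eight pairs out of ten the change is 1.9 kcal/mol or less; of 879 pairs with a lower member at B3LYP/def2-SVP, that member is still the lower at B3LYP-D3(BJ)/def2-SVP in 792, the other one in 6, and the call is too close in 81; that count includes this pair. If a further pair from the class is to be judged, take the difference at B3LYP-D3(BJ)/def2-SVP to be its value at B3LYP/def2-SVP: within 1.9 kcal/mol of that value eight times out of ten; the lower member stays the lower in 792 of 879 pairs that can be ranked; one reaction energy alone shifts by 10.1 kcal/mol in the median, at least double the 0.9 kcal/mol of a difference; what is measured is the change of level, not the error of either level. The rule, applied to this pair, misses by 2.7 kcal/mol, outside the 1.9 kcal/mol allowed; the difluoromethyl member stays the lower member, at B3LYP/def2-SVP and at B3LYP-D3(BJ)/def2-SVP.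

How often such an estimate holds was counted on some computed cases of the class; for further cases it may hold less often.

On the same geometries the more reliable ωB97M-V/def2-TZVP gives reaction energies of -44.3 kcal/mol for the hydrogen member and -49.9 kcal/mol for the difluoromethyl member.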